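`C/[CH:9]=[N+:2](/C)[O-:8].FC(F)C[C:3]#[CH:6]>>C[C@@H:9]1[N:2](C)[O:8][C:3](CC(F)F)=[CH:6]1`

`C=C/[CH:9]=[N+:2](/C)[O-:8].FC(F)C[C:3]#[CH:6]>>C=C[C@@H:9]1[N:2](C)[O:8][C:3](CC(F)F)=[CH:6]1`

Taken from left to right as drawn, each of the two reactions is a 1,3-dipolar cycloaddition of a nitrone to an alkyne.

Start with what both reactions share. In the methyl member and the vinyl member alike, the alkyne is the same molecule: C3 and C6 are joined by the triple bond, C3 carries the difluoroethyl chain and C6 carries a hydrogen. It stands on the left-hand side with a nitrone, whose C9 is double-bonded to N2. N2 is also bonded to O8, with a formal plus charge on N2 and a formal minus charge on O8. The right-hand side of each reaction is one molecule, a five-membered ring running C9, N2, O8, C3, C6. That ring has two bonds that the left-hand side lacks: C9-C6 forms and O8-C3 forms. No bond breaks outright as drawn. C9-N2 drops to a single bond, C6-C3 drops to a double bond, and the formal charges on N2 and O8 are gone. The one group that changes is the group on C9: a methyl group in the methyl member, a vinyl group in the vinyl member. On the left-hand side it sits directly on C9, an atom of the nitrone double bond. On the right-hand side it sits on that same atom, now a ring carbon carrying the new bond C9-C6.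

Structures are not part of the comparison: reactants and products are those of B3LYP-D3(BJ)/def2-SVP, and so are the harmonic frequencies; a difference of 1.0 kcal/mol or less is too close to call; above that, the lower reaction energy is the more negative or less positive one; the four reaction energies are computed at B3LYP-D3(BJ)/def2-SVP for the gas phase; for both members the reaction energy is taken between the separate, relaxed molecules of the two sides, right-hand side less left-hand side; free energy is meant at 298.15 K, with each molecule as an ideal gas at 1 atm; a product that is one molecule has less free motion than the two reactants had, and only the free energy counts that loss of entropy.

The reaction energies in electronic energy are -50.9 kcal/mol (the methyl member) and -44.6 kcal/mol (the vinyl member): a difference of 6.3 kcal/mol, and the methyl member lies lower.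

Taken in free energy, the reaction energy is -33.3 kcal/mol in the methyl member's case and -28.3 kcal/mol in the vinyl member's; the two differ by 5.0 kcal/mol, with the methyl member the lower.

Subtracting the methyl member's reaction energy from the vinyl member's gives the energy of a formal exchange: the vinyl member's reaction forwards, the methyl member's backwards.

From electronic energy to free energy, +17.6 kcal/mol is the shift of the methyl member's reaction energy and +16.3 kcal/mol that of the vinyl member's; the difference reads +6.3 kcal/mol in electronic energy and +5.0 kcal/mol in free energy and so changes by 1.3 kcal/mol.

From 459 reactions of this class 480 pairs were formed and counted: a reaction energy shifts by 16.8 kcal/mol in the median, a difference by 0.5 kcal/mol (sizes only); eight in ten differences change by 1.1 kcal/mol at most; a lower member can be named in electronic energy in 313 pairs: in free energy the same member is lower in 283, the other in none, and the call is too close in 30; this pair was itself counted for the class.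

If a further pair from the class is to be judged, no correction is applied: the difference in electronic energy is taken over in free energy, and eight times out of ten that misses by 1.1 kcal/mol or less; of the 313 ranked pairs the ranking survives in 283; for a single reaction energy the median shift is 16.8 kcal/mol: at least twice a difference's 0.5 kcal/mol; the counts compare one setting with the other and give no verdict on the harmonic treatment.

For this pair the rule is off by 1.3 kcal/mol, a miss outside the 1.1 kcal/mol that covers eight pairs in ten; and the methyl member keeps the lower reaction energy from electronic energy to free energy.

How often such an estimate holds was counted on some computed cases of the class; for further cases it may hold less often.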